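I begin where the forecaster began, with the structures: `[C@@H]1([C@@H](C[N:6](CCC[CH2:8][Br:7])[C@@H](C1)CCC)NC(c1oc(c(c1)-c1c(cnn1C)Cl)Cl)=O)c1cc(c(Cl)cc1)Cl>>[C@@H]1(c2ccc(c(c2)Cl)Cl)C[C@@H](CCC)[N+:6]2([CH2:8]CCC2)C[C@H]1NC(c1oc(c(c1)-c1c(Cl)cnn1C)Cl)=O.[Br-:7]`. The change drawn is a ring closure in which an amine expels bromide from its own chain. I read the drawing. The reactant has a six-membered ring with one nitrogen. A chain of four carbons hangs on that nitrogen and ends in bromine. In the product a new five-membered ring appears, the nitrogen carries a formal positive charge, and bromide is the second product. So N6-C8 forms and C8-Br7 breaks.

The forecaster thought of the lone pair of N6 attacking C8 from behind the carbon-bromine bond. It reasoned that a neutral molecule would give an ion pair here. The forecaster argued that this charge separation should be costly in the gas phase. Several features should ease that cost. The forecaster pictured an unhindered primary carbon and a good leaving group. It judged that closing a five-membered ring should add only a small penalty. It also thought that hindrance from the neighbouring ring carbon would offset part of the nucleophilicity of N6. The forecaster reasoned that the amide hydrogen could reach the departing bromide. It expected the aromatic rings to help stabilise the growing charges. The forecaster expected the carbon-bromine bond to be strongly stretched at the transition state. It reasoned that the gas phase would delay bromide departure. The forming N6-C8 bond should then be short, though clearly longer than in the product.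

I commit to that account and turn to the calculation.

The geometries and energies were obtained with the neural network potential OrbMol v2. Gas-phase electronic energy is meant, counted from the minimum at the start of the path. The climb to the saddle point comes out as a 25.7 kcal/mol barrier. The blind guess of 23.0 kcal/mol for the barrier turned out 2.7 kcal/mol too low. For the step as a whole I write down a -6.2 kcal/mol reaction energy, from the first minimum to the last, where the products lie together as an ion pair. A single initial conformer lies behind the barrier.

Now the geometry. Wiberg bond orders stem from GFN2-xTB. I take the new bond next. The product shows N6-C8 of length 1.52 Å at the end of the path. The saddle point shows N6-C8 of length 2.03 Å at the saddle point. The forecast of 2.05 Å for N6-C8 turned out 0.02 Å too long. The same structure carries a bond order of 0.34 for N6-C8.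

Next comes the bond to bromine. The reactant shows C8-Br7 of length 1.95 Å at the path's reactant end. The saddle point carries a bond order of 0.53 for C8-Br7 at the transition state. Its geometry has C8-Br7 measuring 2.52 Å at the saddle. The forecast of 2.58 Å for C8-Br7 lay 0.06 Å too long. The potential was trained to match ωB97M-V in def2-TZVPD.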